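Student: How high is the barrier when `[CH-:6]=[N+:5]=[C:9](N)[C:8]1(N)[NH:7][C:3]1=O` opens its small ring and closes to `Nc1ncc(=O)[nH]c1N`, and what does the transition state look like?

Tutor: Let me begin with a forecaster who saw only the drawn structures. On first sight the forecaster pictured a ring expansion in which the carbanionic carbon C6 would swing in toward the carbonyl carbon C3. The forecaster reasoned that the carbonyl carbon would leave C8 for C6 across the chain of C8, C9, N5 and C6. It reasoned that the opening of the small ring, the change of the charged ylide into neutral bonds and the gain from the new ring should pull the step forward. The cost, the forecaster thought, would lie in bending the ylide to bring C6 near C3 and in pyramidalising the carbonyl carbon. From pull and cost the forecaster concluded that the barrier would be of middling height. The forecaster judged that bond making and bond breaking would both be under way at the saddle point, with neither complete, and that the transition state would be central. It expected the new bond to be still long there, and it expected the old ring bond to be clearly stretched.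

Now let us read the structures ourselves and then bring in the calculation. In the reactant, C8, C3 and N7 make a ring of three atoms, and C8 also carries an amino group and the chain through C9 and N5 to C6. The formal charges sit on N5, positive, and on C6, negative. In the product, C3-C6 is a new bond and C3-C8 is lost, and the six atoms C9, N5, C6, C3, N7 and C8 stand in one ring. On the course of the change, the path runs in one stage, and the saddle point is marked by a single imaginary frequency of 367i cm-1.

Take the geometry bond by bond. The bond that closes the ring ends as C3-C6 at 1.46 Å at the product end of the path. The optimised saddle point has C3-C6 at 2.48 Å at the transition state. On that distance, the forecast of 2.15 Å for C3-C6 is 0.33 Å shorter than the calculated value. The ring bond starts as C3-C8 at 1.49 Å at the reactant end of the path, and the saddle point shows C3-C8 at 1.58 Å at the transition state. The forecast of 1.95 Å for C3-C8 is 0.37 Å longer than the calculated value. As for the motion along the imaginary mode, C3-C6 makes up 94% of the stretching of the two forming and breaking bonds in the imaginary mode.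

How far have the bonds come in electronic terms? A word on definitions: bond orders are Wiberg bond orders in the IAO basis and charges are IAO charges, at B3LYP-D3(BJ)/def2-SVP. The analysis finds C3-C6 with a bond order of 0.18 at the transition state and C3-C8 with a bond order of 0.75. In terms of progress, the two forming and breaking bonds have made 15% of their change in bond order on average. The charges can be followed as well: the attacking carbon carries -0.25 e on C6 at the reactant end of the path and -0.17 e on C6 at the transition state. The carbonyl carbon has 0.43 e on C3 at the reactant end of the path and 0.38 e on C3 at the transition state. Where the saddle point lies on the path: the blind forecast that the transition state would be central does not hold: the saddle point is early.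

That leaves the energies, and a convention is needed for them: barriers are counted from the minimum at the reactant end of the path; unless something else is named they are given in electronic energy, in the gas phase, at ωB97M-V/def2-TZVP//B3LYP-D3(BJ)/def2-SVP. The whole step comes with a reaction energy in electronic energy between the minima at the two ends of the path at ωB97M-V/def2-TZVP//B3LYP-D3(BJ)/def2-SVP in the gas phase that comes to -92.3 kcal/mol. For the climb, the geometry level itself yields a barrier in electronic energy above the minimum at the reactant end of the path at B3LYP-D3(BJ)/def2-SVP in the gas phase that comes to 13.1 kcal/mol. A second functional gives a barrier in electronic energy above the minimum at the reactant end of the path at M06-2X/def2-TZVP//B3LYP-D3(BJ)/def2-SVP in the gas phase that comes to 14.4 kcal/mol. The reference value is a barrier in electronic energy above the minimum at the reactant end of the path at ωB97M-V/def2-TZVP//B3LYP-D3(BJ)/def2-SVP in the gas phase that comes to 12.8 kcal/mol. To answer your question about the height, the blind forecast of 14.0 kcal/mol for the barrier in electronic energy above the minimum at the reactant end of the path at ωB97M-V/def2-TZVP//B3LYP-D3(BJ)/def2-SVP in the gas phase lies 1.2 kcal/mol over the calculated value and counts as a hit.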